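Question: for the step `C[C@H:6]1[NH:9][C@H:5]1C#N>>C[CH2:6][NH:9][C+:5]=C=[N-]`, say which bonds change, what the saddle point looks like, and how high the barrier is in each direction.

The reactant `C[C@H:6]1[NH:9][C@H:5]1C#N` holds a ring of three atoms as drawn, made of two carbons and a nitrogen. C6 carries a methyl group and a hydrogen. C5 carries the cyano group and the hydrogen H5. N9 carries a hydrogen of its own and is bonded to both ring carbons. In the product `C[CH2:6][NH:9][C+:5]=C=[N-]` there is no ring. C6 is a methylene carbon between the methyl group and N9, and C5 is drawn with a formal positive charge, cumulated with the carbon and the formally negative nitrogen of the former cyano group.

Setting the two drawings side by side gives the list of changes. C6-C5 breaks, which opens the ring. C5-H5 breaks and C6-H5 forms, so H5 stands on C5 in the reactant and on the neighbouring carbon C6 in the product. The three reacting atoms H5, C5 and C6 form a ring of three atoms at the transition state. Three questions are open. How long are the three changing bonds at the saddle point? Has any of them changed by a greater share than the others? Which side does the saddle point look like?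

Bond orders (Wiberg, IAO basis) and IAO charges are ours, at B3LYP-D3(BJ)/def2-SVP on the geometries of the data set of Grambow, Pattanaik and Green, as is any energy named at that level. The saddle point and the energies at B97-D3/def2-mSVP are that set's own: electronic energies in the gas phase, each side as the set optimised it. The set checked that the motion of the imaginary mode fits the bonds that change, and it reports no path followed down from the saddle point.

For reference, the optimised reactant has a C5-H5 distance of 1.09 Å in the reactant and a C6-C5 distance of 1.51 Å. The saddle point geometry shows C6-H5 at 1.21 Å and C5-H5 at 1.47 Å and C6-C5 at 1.90 Å at the transition state. On the two bonds to the hydrogen: C6-H5 at the transition state, 1.21 Å, is shorter than C5-H5, 1.47 Å.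

Lengths of unlike bonds are awkward to weigh against each other, and the bond orders speak to the second question. On the ring bond, C6-C5 has made 60% of its change in bond order at the transition state. For the hydrogen, C5-H5 has made 68% of its change in bond order, and C6-H5 has made 64% of its change in bond order. The calculation's verdict on the hydrogen's two bonds is that C5-H5 and C6-H5 are about equally far along at the transition state. Likewise, at the transition state, C6-H5 and C6-C5 are about equally far along. The measure of evenness comes out as a synchronicity of 0.97 at the transition state.

On the third question, on average the three forming and breaking bonds stand at 64% of their change in bond order at the transition state, and the transition state is late.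

Now the energies. The forward step has a barrier of 73.8 kcal/mol above the reactant. Comparing the two sides yields a reaction energy that comes to 16.0 kcal/mol. The way back to the ring has a 57.8 kcal/mol reverse barrier above the product.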